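On seeing `CC1(C)Oc2ccncc2[C@@H](N2CCCC2=O)[C@@H]1[OH:8].CN(C)c1cc[n+:3]([C:7](C)=O)cc1.CC(C)[C:9](=O)[O-:5]>>CC1(C)Oc2ccncc2[C@@H](N2CCCC2=O)[C@@H]1[O:8][C:7](C)=O.CC(C)[C:9](=O)[OH:5].CN(C)c1cc[n:3]cc1` the forecaster thought of a single act. O8 should attack C7, O5 should take up H8, and the neutral pyridine should depart with the loss of C7-N3. The reactants were expected to lie as a tight ion pair bound by charge attraction, and the forecaster reasoned that the reaction must partly pay to reorganise this pair. The forecaster reasoned that the neutralised charges, the very electrophilic acyl donor and the good leaving group would ease the step. The dimethylamino group was thought to strengthen the bond to C7 somewhat. The forecaster judged that the secondary alcohol, flanked by the gem-dimethyl carbon and the lactam-bearing carbon, would reach C7 with some hindrance, which should add to the barrier. The proton relay was thought to make O8 strongly nucleophilic during its attack. From these items the forecaster inferred a figure for the barrier.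

For the proton the forecaster expected a transition state late in the transfer. Next to a cation a carboxylate should be a strong base, and the hydroxyl group should become very acidic as O8 bonds to C7. The forecaster concluded that the transfer would be largely complete, with H8-O5 slightly longer than a normal hydroxyl bond. The forecaster pictured C7 close to tetrahedral at the saddle point, with addition ahead of expulsion. The cationic ring should be a good enough leaving group for C7-N3 to be clearly stretched and weakened.

The drawn reactants carry a positive charge on the ring nitrogen N3 and a negative charge on O5, while the drawn products are uncharged. In the products O8 carries the acetyl group and O5 carries the former H8.

In kind, the step is an acyl transfer from an acyl pyridinium ion to an alcohol, with a carboxylate taking the proton.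

The source of the geometries and energies is OrbMol v2 (a neural network potential). The potential was built to copy ωB97M-V/def2-TZVPD. A small network taught on related steps at the potential's target DFT level corrected each electronic energy.

As for the energies, the scale is gas-phase electronic energy, from the minimum on the reactant side; at the start of the path the molecules lie together as a single complex.

The calculation assigns the step a reaction energy of -11.6 kcal/mol between the minima at either end, with the products together as one complex. The climb to the transition state comes out as a barrier of 9.1 kcal/mol. The blind guess of 11.0 kcal/mol for the barrier lay 1.9 kcal/mol too high. Only one starting conformer and arrangement of the partners was followed.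

For the bonds, bond orders are of Wiberg's kind, taken from GFN2-xTB. The proton comes next, with H8-O5 of length 0.97 Å at the product end of the path beside H8-O5 measuring 1.04 Å in the transition structure. The guess of 1.10 Å for H8-O5 came out 0.06 Å too long. The optimised structure carries a bond order of 0.68 for H8-O5. The bond that H8 gives up shows O8-H8 of length 1.02 Å at the path's start and an O8-H8 distance of 1.50 Å at the saddle point. Alongside stands a bond order of 0.14 for O8-H8. On the carboxylate, the computed structure has a bond order of 1.23 for C9-O5.

The new carbon-oxygen bond appears with an O8-C7 distance of 1.36 Å at the end of the path and an O8-C7 distance of 1.84 Å at the saddle. That bond carries a bond order of 0.45 for O8-C7. Last comes the bond to the leaving nitrogen, with a bond order of 0.80 for C7-N3. Its length appears as a C7-N3 distance of 1.46 Å in the path's first minimum and a C7-N3 distance of 1.54 Å at the transition state. The forecast of 1.80 Å for C7-N3 lay 0.26 Å too long. Electronic energies hold no zero-point energy, while a hydrogen moves in this step. The path ends with the pyridine off the carbon, and a shallow adduct in between cannot be ruled out at the reference level.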